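How high is the barrier for this step at palladium? Before I try to answer, here is the step, start to end: `[Pd+:5]<-1<-2([c:3]3cc(Cl)cc(-c4c[nH]cc4[N+](=O)[O-])c3)(<-[P:2](C)(CCC[P:6]1(C)C)C)<-[CH:1](=[CH2:4]2)C#N>>[Pd+:5]<-1<-2(<-[P:2](C)(C)CCC[P:6]1(C)C)[C@H:1](C#N)[CH2:4][c:3]12cc(cc(c1)-c1c[nH]cc1[N+]([O-])=O)Cl`. The change drawn is an insertion of an alkene into a bond between cationic palladium and an aryl carbon. Reading the start, Pd5 carries the aryl carbon C3, the alkene C1-C4 with its nitrile on C1, and the phosphorus atoms P2 and P6. At the start Pd5 holds bis(dimethylphosphino)propane. OrbMol v2 (a neural network potential) produced the energies and coordinates. The aryl ring at C3 also bears a chlorine and a pyrrole ring with a nitro group. In the drawing C3-C4 forms while Pd5-C4 breaks, C1-C4 drops from a double to a single bond, Pd5-C1 becomes a σ bond and Pd5-C3 loosens. The complex is a cation with one charge, treated without a counterion.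

The drawing leaves some things open. Which atom sits across the metal from which? At the start C3 stands across Pd5 from P2, at the end C1 from P6, and no rearranged form was computed. Does the alkene have to turn before it reacts? The alkene starts in the plane of the other ligands, so no turn from an upright form is in the barrier. Does C3 let go of Pd5 once the new bond exists? At the end C3 still fills a site on Pd5, and the drawing gives this looser hold as an arrow.

Now the shape at the three points, starting with the carbon skeleton. C3-C4 stands at 2.12 Å at the saddle point, against 2.60 Å in the first minimum and 1.52 Å in the second minimum. In the first minimum C1-C4 is 1.36 Å, at the saddle point 1.42 Å, in the second minimum 1.53 Å. Next come the contacts to the metal. Pd5-C3 is 2.06 Å in the first minimum and 2.12 Å at the saddle point. Pd5-C4 is 2.38 Å in the first minimum, 2.30 Å at the transition state and 2.73 Å in the second minimum. Pd5-C1 goes from 2.15 Å at the transition state to 2.08 Å in the second minimum. The angle C3-Pd5-C1 moves from 104° in the first minimum to 91° at the saddle. The phosphorus atoms get their turn as well. Pd5-P2 runs from 2.39 Å in the first minimum to 2.31 Å at the saddle point and to 2.25 Å in the second minimum, and Pd5-P6 goes from 2.29 Å in the first minimum to 2.32 Å at the transition state and to 2.37 Å in the second minimum.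

OrbMol v2 aims to copy ωB97M-V/def2-TZVPD; a small network taught at that level on like steps corrected the electronic energies. With that in hand, on to the energies. The scale is gas-phase electronic energy, from the starting form, unless noted. The step has an activation barrier of 7.2 kcal/mol in electronic energy. The barrier is that of a single starting conformer. My notes also list a free energy barrier of 7.9 kcal/mol at 298 K and one atmosphere (low modes after Grimme). The correction enters the electronic energy only, and the thermal terms are the potential's own. The second minimum sits 27.2 kcal/mol below the first in electronic energy, and from there the step has a barrier that comes to 34.4 kcal/mol in electronic energy for the way back. In free energy at 298 K, end minus start is -25.8 kcal/mol.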